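The nitrile ylide `[CH2-:8][N+:1]#[C:7]c1ccc(F)cc1` has three atoms in a row at its reacting end: C7, N1 and C8. C7 bears a para-fluorophenyl group, N1 carries the formal positive charge and has only its two neighbours, and C8 is a methylene end with the formal negative charge. The alkyne `[CH:9]#[C:4]c1ccccn1` offers C4 and C9, joined by the triple bond. C4 bears a pyridyl group, attached through the ring carbon next to the pyridine nitrogen, and C9 carries one hydrogen atom. Written with its labels, the step is `Fc1ccc([C:7]#[N+:1][CH2-:8])cc1.c1ccc([C:4]#[CH:9])nc1>>Fc1ccc([C:7]2=[N:1][CH2:8][CH:9]=[C:4]2c2ccccn2)cc1`.

The step drawn here, read from left to right, is a 1,3-dipolar cycloaddition of a nitrile ylide to an alkyne.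

Two bonds form, C7-C4 and C8-C9, and each joins an end of the ylide to an end of the alkyne. The product, `Fc1ccc([C:7]2=[N:1][CH2:8][CH:9]=[C:4]2c2ccccn2)cc1`, contains a five-membered ring with one nitrogen atom. In that ring the para-fluorophenyl group stays on C7, the pyridyl group stays on C4, and C8 is a methylene group lying between N1 and C9. C7-C4 links the carbon bearing the para-fluorophenyl group to the carbon bearing the pyridyl group, and C8-C9 links the methylene end to the carbon bearing hydrogen. The two rings carried by the partners hold none of the atoms of the bonds that form.

Energies and bond orders enter from here on. The level is B3LYP-D3(BJ)/def2-SVP in the gas phase and the energies are given in electronic energy, unless something else is named; a barrier is counted from the complex of the two partners. Further, by bond order is meant the Wiberg bond order in the IAO basis.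

The account runs along the stretch of the path in which the bonds change, and the pairs to watch are C7 with C4 and C8 with C9. At 1% of the stretch of the path in which the bonds change the electronic energy at B3LYP-D3(BJ)/def2-SVP in the gas phase is 8.0 kcal/mol above the complex of the two partners, with C7-C4 at 2.75 Å (bond order 0.04), C8-C9 at 2.83 Å (0.07).

Where does the transition state lie on this stretch? 26% of the stretch of the path in which the bonds change lies before the transition state.

What do C7-C4 and C8-C9 show there? At 26% of the stretch of the path in which the bonds change the electronic energy at B3LYP-D3(BJ)/def2-SVP in the gas phase is 10.9 kcal/mol above the complex of the two partners, with C7-C4 at 2.53 Å (bond order 0.13), C8-C9 at 2.43 Å (0.23).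

Is this transition state early or late, going by the two forming bonds? Early or late is judged here by the bond orders: on average the two forming bonds have come 18% of their way at the transition state (early under 40%, late over 60%), which makes it early; the place on the way, in per cent of the stretch, is a second measure. Along the path the bonds change in one stage.

How high is the barrier to this transition state? The calculation gives a barrier in electronic energy above the complex of the two partners at B3LYP-D3(BJ)/def2-SVP in the gas phase that comes to 10.9 kcal/mol. Beside it stands a barrier in electronic energy above the complex of the two partners at ωB97M-V/def2-TZVP//B3LYP-D3(BJ)/def2-SVP in the gas phase that comes to 13.5 kcal/mol.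

Back at the forming bonds, C7-C4 and C8-C9 are the ones to read again. At 98% of the stretch of the path in which the bonds change the electronic energy at B3LYP-D3(BJ)/def2-SVP in the gas phase is 63.7 kcal/mol below the complex of the two partners, with C7-C4 at 1.64 Å (bond order 0.95), C8-C9 at 1.53 Å (1.01). At 98% of that stretch the path is not yet at its end: the energy there lies 20.3 kcal/mol above the minimum at the product end of the path. The step as drawn carries a reaction energy in electronic energy between the minima at the two ends of the path at B3LYP-D3(BJ)/def2-SVP in the gas phase that comes to -84.0 kcal/mol.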